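In `CCO[C:2]1=[CH:5][C@@H:4]2O[C@H:6]1[CH:9]=[CH:1]2>>CCO[C:2]#[CH:5].o1[cH:4][cH:1][cH:9][cH:6]1` two bonds have to break, C4-C5 and C6-C2, and no new bond forms. The step drawn here, read from left to right, is a retro-Diels-Alder loss of an alkyne from a 7-oxanorbornadiene to a furan.

The reactant is a bicycle: the six-membered ring of C2, C5, C4, C1, C9 and C6 is spanned by an oxygen bridge between C4 and C6, and C2 carries the ethoxy group. Once C4-C5 and C6-C2 are gone, C2 and C5 leave as the alkyne with the ethoxy group on C2. The bridging oxygen stays bonded to C4 and C6, and with C1 and C9 these atoms make up the five-membered ring of the furan. In that ring C4-C1 rises to a double bond, C9-C6 rises to a double bond, and C1-C9 drops to a single bond. In the same step C2-C5 rises to a triple bond.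

The saddle point of this step and the minima on both sides were optimised at B3LYP-D3(BJ)/def2-SVP in the gas phase. Every other level here is a single point on those geometries. How far does the barrier differ from level to level? How high is it at each level, and what does the step cost between the separate molecules? Barriers are counted from the reactant at its lowest located minimum; unless something else is named they are given in electronic energy, in the gas phase, at B3LYP-D3(BJ)/def2-SVP.

One level differs from the geometry's own in its basis set alone. Going from B3LYP-D3(BJ)/def2-SVP to B3LYP-D3(BJ)/6-31G(d)//B3LYP-D3(BJ)/def2-SVP, in electronic energy in the gas phase, raises the barrier, counted from the reactant at its lowest located minimum, by 1.6 kcal/mol. The remaining three levels share one basis set, each with a functional of its own. Among these three, going from B3LYP-D3(BJ)/def2-SVP to M06-2X/def2-TZVP//B3LYP-D3(BJ)/def2-SVP, in electronic energy in the gas phase, raises the barrier, counted from the reactant at its lowest located minimum, by 1.9 kcal/mol. Then, going from B3LYP-D3(BJ)/def2-SVP to PBE0-D3(BJ)/def2-TZVP//B3LYP-D3(BJ)/def2-SVP, in electronic energy in the gas phase, raises the barrier, counted from the reactant at its lowest located minimum, by 5.0 kcal/mol. Last, going from B3LYP-D3(BJ)/def2-SVP to ωB97X-D/def2-TZVP//B3LYP-D3(BJ)/def2-SVP, in electronic energy in the gas phase, raises the barrier, counted from the reactant at its lowest located minimum, by 6.4 kcal/mol.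

How high, then, is the saddle point at each level? On the geometries optimised at B3LYP-D3(BJ)/def2-SVP, the saddle point's and those of the minima on both sides, the barrier in electronic energy above the reactant at its lowest located minimum in the gas phase comes to 42.5 kcal/mol at B3LYP-D3(BJ)/def2-SVP, 44.1 kcal/mol at B3LYP-D3(BJ)/6-31G(d), 44.3 kcal/mol at M06-2X/def2-TZVP, 47.4 kcal/mol at PBE0-D3(BJ)/def2-TZVP and 48.9 kcal/mol at ωB97X-D/def2-TZVP.

The two sides of the step can also be set against each other directly, with the furan and the alkyne each relaxed on its own. The step carries a reaction energy in electronic energy between the separate, relaxed molecules of the two sides at B3LYP-D3(BJ)/def2-SVP in the gas phase that comes to 20.2 kcal/mol. Beside it stands a reaction energy in electronic energy between the separate, relaxed molecules of the two sides at B3LYP-D3(BJ)/6-31G(d)//B3LYP-D3(BJ)/def2-SVP in the gas phase that comes to 23.3 kcal/mol. The next two levels give a reaction energy in electronic energy between the separate, relaxed molecules of the two sides at M06-2X/def2-TZVP//B3LYP-D3(BJ)/def2-SVP in the gas phase that comes to 18.2 kcal/mol and a reaction energy in electronic energy between the separate, relaxed molecules of the two sides at PBE0-D3(BJ)/def2-TZVP//B3LYP-D3(BJ)/def2-SVP in the gas phase that comes to 26.1 kcal/mol. The final level gives a reaction energy in electronic energy between the separate, relaxed molecules of the two sides at ωB97X-D/def2-TZVP//B3LYP-D3(BJ)/def2-SVP in the gas phase that comes to 21.0 kcal/mol.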